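`CCC/[C:3](C)=[S+:8]/[O-:1].FC(F)[C:4]#[CH:2]`

When the group on C4 changes from member to member, which other quantity changes along with the barrier?

All five members start from the same molecule, `CCC/C(C)=[S+]/[O-]`, and join it to a partner with a terminal carbon-carbon triple bond, as drawn here for the difluoromethyl member: `CCC/[C:3](C)=[S+:8]/[O-:1].FC(F)[C:4]#[CH:2]>>CCC[C@@:3]1(C)[S:8][O:1][C:4](C(F)F)=[CH:2]1`. Two bonds form, C3-C2 and O1-C4, and at the transition state the reacting atoms form a ring of five atoms. C3-S8 drops to a single bond in the same step. The drawn reactant carries a positive charge on S8 and a negative charge on O1, and the drawn product carries neither. Its ring holds C3, S8, O1, C4 and C2, with a double bond between C4 and C2, while C3 bears a methyl group and a propyl group.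

Only the group on C4 differs. It sits directly on the carbon that takes up O1, one bond away from the reacting atoms, and C2 bears a hydrogen in every member. The drawn partners fall into three groups. The difluoromethyl partner `[CH:2]#[C:4]C(F)F` and the trifluoromethyl partner `[CH:2]#[C:4]C(F)(F)F` have fluorine on the carbon attached to C4. The cyanomethyl partner `[CH:2]#[C:4]CC#N` and the hydroxymethyl partner `[CH:2]#[C:4]CO` have a methylene on C4, bearing a cyano group in the first and a hydroxyl group in the second. The methyl partner `C#CC` has neither fluorine nor a further group.

How high are the barriers? The setting, unless another is named: electronic energy, ωB97M-V/def2-TZVP//B3LYP-D3(BJ)/def2-SVP, the gas phase, with a barrier measured from the separated molecules. Across the five members, in rising order of the barrier in electronic energy above the separated molecules at ωB97M-V/def2-TZVP//B3LYP-D3(BJ)/def2-SVP in the gas phase: the hydroxymethyl member, 18.7 kcal/mol; the cyanomethyl member, 21.4 kcal/mol, and the difluoromethyl member, 21.5 kcal/mol, and the trifluoromethyl member, 22.1 kcal/mol, about the same; the methyl member, 24.1 kcal/mol. The series spans a range of 5.4 kcal/mol between the lowest and the highest value of the barrier in electronic energy above the separated molecules at ωB97M-V/def2-TZVP//B3LYP-D3(BJ)/def2-SVP in the gas phase in the series.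

Does the reaction energy go along with the barrier here? For the ring closure, in rising order of the reaction energy in electronic energy between the separate, relaxed molecules of the two sides at ωB97M-V/def2-TZVP//B3LYP-D3(BJ)/def2-SVP in the gas phase: the trifluoromethyl member, -52.7 kcal/mol, and the cyanomethyl member, -52.5 kcal/mol, and the difluoromethyl member, -51.8 kcal/mol, about the same; the hydroxymethyl member, -50.5 kcal/mol; the methyl member, -49.0 kcal/mol.

Among the five members, in four of the seven pairs that differ in both, the lower barrier in electronic energy above the separated molecules at ωB97M-V/def2-TZVP//B3LYP-D3(BJ)/def2-SVP in the gas phase goes with the lower reaction energy between the separate, relaxed molecules of the two sides, in the other three with the higher: the two do not go one way together.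

Next comes the distance between C3 and C2 at the transition state. At this new bond, in rising order of the length of C3-C2 at the transition state: the hydroxymethyl member, 2.03 Å; the methyl member, 2.15 Å; the cyanomethyl member, 2.19 Å, and the difluoromethyl member, 2.20 Å, about the same; the trifluoromethyl member, 2.26 Å.

Among the five members, in four of the seven pairs that differ in both, the lower barrier in electronic energy above the separated molecules at ωB97M-V/def2-TZVP//B3LYP-D3(BJ)/def2-SVP in the gas phase goes with the shorter C3-C2 distance at the transition state, in the other three with the longer: the two do not go one way together.

The other new bond is O1-C4. At this bond, in rising order of the length of O1-C4 at the transition state: the trifluoromethyl member, 2.11 Å; the cyanomethyl member, 2.17 Å, and the difluoromethyl member, 2.18 Å, about the same; the methyl member, 2.28 Å; the hydroxymethyl member, 2.47 Å.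

Among the five members, in four of the seven pairs that differ in both, the lower barrier in electronic energy above the separated molecules at ωB97M-V/def2-TZVP//B3LYP-D3(BJ)/def2-SVP in the gas phase goes with the longer O1-C4 distance at the transition state, in the other three with the shorter: the two do not go one way together.

How far have the two new bonds come at the transition state, and how evenly? The bond orders are of Wiberg's kind, in the IAO basis, at B3LYP-D3(BJ)/def2-SVP. The transition state is early in all five members. The two forming bonds have made 32% of their change in bond order on average at the transition state of the hydroxymethyl member, while the two forming bonds have made 29% of their change in bond order on average at the transition state of the trifluoromethyl member. Taking the evenness of the two changes, in rising order of the synchronicity at the transition state: the hydroxymethyl member, 0.62; the methyl member, 0.77; the cyanomethyl member, 0.84, and the difluoromethyl member, 0.85, about the same; the trifluoromethyl member, 0.92.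

Which of the two new bonds has come further in the hydroxymethyl member? At the transition state of the hydroxymethyl member, C3-C2 is further along than O1-C4.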